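Read from the drawing, the step `C[N:5]=[N+:8]=[N-:7].CS(=O)(=O)[C:9]#[N:6]>>CS(=O)(=O)[c:9]1[n:5](C)[n:8][n:7][n:6]1` has a methyl group on N5 and a methylsulfonyl group on C9, while N6 and N7 carry no substituent. The step drawn here, read from left to right, is a 1,3-dipolar cycloaddition of an organic azide to a cyano group. On the left stand two separate molecules. The azide `C[N:5]=[N+:8]=[N-:7]` is a chain of three nitrogens, N5, N8 and N7, with a positive formal charge on the middle atom N8 and a negative formal charge on the terminal atom N7. The second molecule, `CS(=O)(=O)[C:9]#[N:6]`, has its cyano carbon C9 bonded directly to sulfur, and that sulfur also bears two oxygens and a methyl group; C9 and N6 are joined by a triple bond. On the right stands one molecule, `C[n:5]1[n:8][n:7][n:6][c:9]1S(C)(=O)=O`, with no formal charges drawn and a ring of five atoms, four nitrogens and one carbon. Two bonds are new on this side: N5-C9 and N7-N6. No bond is gone on the product side, and the triple bond C9-N6 of the left side is a ring bond here. In the ring, the methyl-bearing N5 and the sulfonyl-bearing C9 are direct neighbours. Both levels are run on one set of geometries, from B3LYP-D3(BJ)/def2-SVP; reaction energies are differences between the separate, relaxed molecules of the two sides; electronic energies in the gas phase are used throughout. This step's reaction energy reads -41.2 kcal/mol at M06-2X/def2-TZVP and -43.4 kcal/mol at ωB97M-V/def2-TZVP: the reaction energy shifts by -2.2 kcal/mol. Among the 31 steps counted for this class, shifts run from -4.2 kcal/mol to -2.4 kcal/mol in eight cases of ten, with a median of -3.2 kcal/mol; this step, one of those counted, lies over that span. On a further step of the class, take 3.2 kcal/mol off its reaction energy at M06-2X/def2-TZVP to estimate the one at ωB97M-V/def2-TZVP, allowing 1.0 kcal/mol, as far as that span reaches from the median; the margin is on the shift between the two levels alone, not on how accurate either level is. This step by the rule: -41.2 kcal/mol less 3.2 kcal/mol comes to -44.4 kcal/mol, against -43.4 kcal/mol at ωB97M-V/def2-TZVP, a gap of 1.0 kcal/mol, inside the margin; taken over unchanged, the value at M06-2X/def2-TZVP would lie 2.2 kcal/mol from the one at ωB97M-V/def2-TZVP; since the margin is the span's longer side, a step beyond the end nearer the median can still lie inside it.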